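`Clc1ccccc1[C:8](=[CH2:5])[N-:4][N+:6]#[C:7]c1ccccc1`

A: The bond to make is C7-C5, in `Clc1ccccc1[C:8](=[CH2:5])[N-:4][N+:6]#[C:7]c1ccccc1>>Clc1ccccc1[C:8]1=[N:4][N:6]=[C:7](c2ccccc2)[CH2:5]1`. It forms between the methylene end and the carbon that bears the phenyl group. N4-C8 rises to a double bond, and C8-C5 drops to a single bond. C7-N6 goes from triple in the drawing to double. No bond is drawn as breaking outright.

B: What does the product look like?

A: The product as drawn has a five-membered ring. The chlorophenyl group stands on C8 and the phenyl group on C7, on both sides of the arrow.

A: The step drawn here, read from left to right, is a 1,5-electrocyclisation of an N-vinyl nitrile imine.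

B: How high is the barrier? And is it one number or several?

A: What follows is electronic energy at ωB97M-V/def2-TZVP on geometries from B3LYP-D3(BJ)/def2-SVP in the gas phase wherever nothing else is named, with each barrier counted from the reactant at its lowest located minimum. On that footing the step has a 12.2 kcal/mol barrier in electronic energy above the reactant at its lowest located minimum at ωB97M-V/def2-TZVP//B3LYP-D3(BJ)/def2-SVP in the gas phase.

B: Begin the walk there. What comes with zero-point energy?

A: That correction brings an 11.6 kcal/mol barrier in electronic energy with zero-point energy above the reactant at its lowest located minimum at ωB97M-V/def2-TZVP//B3LYP-D3(BJ)/def2-SVP in the gas phase.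

B: And enthalpy?

A: The enthalpy of activation is the enthalpy of the transition state minus that of the reactant. For this step the value is an 11.0 kcal/mol barrier in enthalpy above the reactant at its lowest located minimum at ωB97M-V/def2-TZVP//B3LYP-D3(BJ)/def2-SVP in the gas phase. Going from electronic energy to enthalpy at B3LYP-D3(BJ)/def2-SVP in the gas phase lowers the barrier, counted from the reactant at its lowest located minimum, by 1.2 kcal/mol.

B: Now free energy.

A: The harmonic treatment yields a 13.4 kcal/mol barrier in free energy (harmonic, 1 atm) above the reactant at its lowest located minimum at ωB97M-V/def2-TZVP//B3LYP-D3(BJ)/def2-SVP in the gas phase. Going from electronic energy to free energy (harmonic, 1 atm) at B3LYP-D3(BJ)/def2-SVP in the gas phase raises the barrier, counted from the reactant at its lowest located minimum, by 1.2 kcal/mol.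

B: What happens when the low modes are handled differently?

A: That treatment yields a 12.7 kcal/mol barrier in free energy (low modes after Grimme, 1 atm) above the reactant at its lowest located minimum at ωB97M-V/def2-TZVP//B3LYP-D3(BJ)/def2-SVP in the gas phase.

B: And the standard state?

A: The change of standard state brings a 13.4 kcal/mol barrier in free energy (harmonic, 1 M) above the reactant at its lowest located minimum at ωB97M-V/def2-TZVP//B3LYP-D3(BJ)/def2-SVP in the gas phase. With the low modes treated as before, the step has a 12.7 kcal/mol barrier in free energy (low modes after Grimme, 1 M) above the reactant at its lowest located minimum at ωB97M-V/def2-TZVP//B3LYP-D3(BJ)/def2-SVP in the gas phase.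

B: Where does the step lead?

A: The path shows a reaction energy of -53.7 kcal/mol in electronic energy between the minima at the two ends of the path at ωB97M-V/def2-TZVP//B3LYP-D3(BJ)/def2-SVP in the gas phase. The same path shows a reaction energy of -44.4 kcal/mol in electronic energy between the minima at the two ends of the path at B3LYP-D3(BJ)/def2-SVP in the gas phase.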